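Notes on this step, for later. At the reactant end of the path there are two separate molecules with no bond between them: `C/[N:7]=[N+:6](\C)[N-:3]C(=O)C(F)(F)F` and `C[C:2]([N+](=O)[O-])=[CH2:5]`. The drawn product is `C[N:7]1[N:6](C)[N:3](C(=O)C(F)(F)F)[CH2:5][C@@:2]1(C)[N+](=O)[O-]`. The step drawn here, read from left to right, is a 1,3-dipolar cycloaddition of an azimine to an alkene.

Reading the azimine: it is a chain of three nitrogens. N7 carries a methyl group and is double-bonded to N6. N6 carries the second methyl group and the formal positive charge of the chain. N3 carries the formal negative charge and the trifluoroacetyl group. In the alkene, C2 carries a methyl group and the nitro group, and C5 is the methylene end, double-bonded to C2.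

The drawn product has a five-membered ring. Going round it: N7, N6, N3, C5, C2, and back to N7. Two bonds form, N7-C2 and N3-C5. In the drawing, N7-N6 drops to a single bond, and C2-C5 drops to a single bond. Each ring atom keeps its substituents: methyl on N7, methyl on N6, trifluoroacetyl on N3, methyl and nitro on C2. The ring atoms of the drawn product carry no formal charge.

One convention for what comes: unless something else is named, an energy here is an electronic energy at B3LYP-D3(BJ)/def2-SVP in the gas phase, and a barrier is counted from the complex of the two partners. The transition state computed for this step is the exo one. For the bonds, the bond orders are of Wiberg's kind, in the IAO basis.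

The atoms to watch are N7 and C2 on one side, N3 and C5 on the other. In the calculation, at 2% of the stretch of the path in which the bonds change the electronic energy at B3LYP-D3(BJ)/def2-SVP in the gas phase is 6.4 kcal/mol above the complex of the two partners, with N7-C2 at 2.82 Å (bond order 0.04), N3-C5 at 2.58 Å (0.07).

Where does the transition state lie? The transition state comes at 52% of the stretch of the path in which the bonds change.

How high is it? The calculation gives a barrier in electronic energy above the complex of the two partners at B3LYP-D3(BJ)/def2-SVP in the gas phase that comes to 15.0 kcal/mol. Beside it stands a barrier in electronic energy above the complex of the two partners at ωB97M-V/def2-TZVP//B3LYP-D3(BJ)/def2-SVP in the gas phase that comes to 21.1 kcal/mol.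

And what do N7-C2 and N3-C5 look like at that saddle point? At 52% of the stretch of the path in which the bonds change the electronic energy at B3LYP-D3(BJ)/def2-SVP in the gas phase is 15.0 kcal/mol above the complex of the two partners, with N7-C2 at 2.31 Å (bond order 0.28), N3-C5 at 1.94 Å (0.48).

How far have the forming bonds come there by bond order? The two forming bonds have made 38% of their change in bond order at the transition state, on average: by that measure (under 40% early, over 60% late) it is early; where it lies on the way, in per cent of the stretch, is another measure.

The path has a single stage.

Back to N7 and C2, and to N3 and C5. On the computed path, at 75% of the stretch of the path in which the bonds change the electronic energy at B3LYP-D3(BJ)/def2-SVP in the gas phase is 6.1 kcal/mol above the complex of the two partners, with N7-C2 at 2.03 Å (bond order 0.57), N3-C5 at 1.60 Å (0.84).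

At 75% of that stretch the path is not yet at its end: the energy there lies 28.7 kcal/mol above the minimum at the product end of the path. The step has a -22.6 kcal/mol reaction energy in electronic energy between the minima at the two ends of the path at B3LYP-D3(BJ)/def2-SVP in the gas phase.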